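`FC(F)(F)[C:2]#[N+:3][N-:1]c1ccccc1.c1coc([C:5]#[N:9])n1`

A trifluoromethyl group sits on C2 and a phenyl ring on N1 of the nitrile imine, and an oxazole ring sits on C5 of the cyano group, in the reaction `FC(F)(F)[C:2]#[N+:3][N-:1]c1ccccc1.c1coc([C:5]#[N:9])n1>>FC(F)(F)[c:2]1[n:3][n:1](-c2ccccc2)[c:5](-c2ncco2)[n:9]1`. As drawn, from left to right, this step is a 1,3-dipolar cycloaddition of a nitrile imine to a cyano group. The nitrile imine `FC(F)(F)[C:2]#[N+:3][N-:1]c1ccccc1` is an open chain of three reacting atoms, with N3 in the middle. C2 is joined to N3 by a triple bond and N1 is joined to N3 by a single bond; N3 carries the formal positive charge and N1 the formal negative charge. The partner `[N:9]#[C:5]c1ncco1` is built on a five-membered ring that holds one oxygen and one nitrogen, and its cyano group stands on the ring carbon between those two atoms. In that cyano group, C5 is the carbon and N9 the nitrogen, joined by a triple bond. Two bonds form between the molecules: C2-N9 joins the carbon end of the nitrile imine to the cyano nitrogen, and N1-C5 joins the nitrogen end to the cyano carbon. The product `FC(F)(F)[c:2]1[n:9][c:5](-c2ncco2)[n:1](-c2ccccc2)[n:3]1` is a neutral triazole, and its new ring is made up of C2, N3, N1, C5 and N9. In that ring, C2 bears the trifluoromethyl group, N1 the phenyl ring and C5 the oxazole ring, while N3 and N9 each carry only their two ring neighbours. The geometries come from B3LYP-D3(BJ)/def2-SVP; the barriers, electronic energies in the gas phase, count from the separated molecules. The barrier of this step: 3.3 kcal/mol at B3LYP-D3(BJ)/def2-SVP; 6.5 kcal/mol at B3LYP-D3(BJ)/def2-TZVP; the move, +3.2 kcal/mol. In its class 48 steps are computed alike, median move +3.2 kcal/mol; between +2.6 kcal/mol and +4.2 kcal/mol fall eight of ten moves: this step lies inside that span. For a next step computed alike, put the B3LYP-D3(BJ)/def2-TZVP barrier at the B3LYP-D3(BJ)/def2-SVP barrier plus the class's median, allowance 1.0 kcal/mol: in eight of ten cases or more a counted step stayed within the allowance. By themselves this step's two barriers differ by 3.2 kcal/mol; adding the median gives 6.5 kcal/mol and leaves 0.0 kcal/mol: within the allowance. This step is one of the 48 steps counted.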